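`C[Si](C)(C)C[n:5]1[n:3][c:6](C)[o:1][c:4]1=O>>C[Si](C)(C)C[N-:5][N+:3]#[C:6]C.O=[C:4]=[O:1]`

`C[c:6]1[n:3][n:5](-c2c(F)c(F)c(F)c(F)c2F)[c:4](=O)[o:1]1>>C[C:6]#[N+:3][N-:5]c1c(F)c(F)c(F)c(F)c1F.O=[C:4]=[O:1]`

Read from left to right, both reactions drawn here are of one class: each is a loss of carbon dioxide from a 1,3,4-oxadiazol-2(3H)-one to a nitrile imine.

Single change between the two: the group on N5. In the (trimethylsilyl)methyl member that group is a methylene carbon carrying a silicon with three methyl groups. In the pentafluorophenyl member it is a six-membered carbon ring, bonded to N5 directly, with a fluorine on each of its five remaining carbons.

Everything else is shared. Each reactant is a five-membered ring of O1, C4, N5, N3 and C6. C4 carries a carbonyl oxygen outside the ring, C6 carries a methyl group, and N3 is drawn double-bonded to C6.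

Two ring bonds break in both reactions: C6-O1 and N5-C4. Between atoms that start apart, no bond forms. C4-O1 rises to a double bond, and C4, O1 and the carbonyl oxygen make up the carbon dioxide. C6-N3 is drawn as a triple bond in the other product, the nitrile imine. Its chain runs from the methyl group on C6 through C6, N3 and N5 to the varied group, with a formal positive charge on N3 and a formal negative charge on N5.

So the varied group sits directly on a reacting atom: N5 is one end of the breaking bond N5-C4. The group stays on N5 in the nitrile imine.

Gaps of 1.0 kcal/mol or less are left uncalled; a barrier means, for both members, the height above the reactant at its lowest located minimum; no structure is optimised anew for the other kind of energy: geometries and harmonic frequencies are those of B3LYP-D3(BJ)/def2-SVP; every barrier below is computed at B3LYP-D3(BJ)/def2-SVP in the gas phase; a free energy here means 298.15 K and an ideal gas at 1 atm for every molecule.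

The (trimethylsilyl)methyl member's barrier stands at 55.0 kcal/mol and the pentafluorophenyl member's at 50.9 kcal/mol in electronic energy: the two lie 4.1 kcal/mol apart, and the pentafluorophenyl member has the lower barrier.

The (trimethylsilyl)methyl member comes to a barrier of 50.6 kcal/mol in free energy, the pentafluorophenyl member to one of 46.2 kcal/mol; the gap is 4.4 kcal/mol, and the lower barrier is the pentafluorophenyl member's.

With the change of the kind of energy the (trimethylsilyl)methyl member's barrier moves by -4.4 kcal/mol and the pentafluorophenyl member's by -4.7 kcal/mol; the pentafluorophenyl member's barrier less the (trimethylsilyl)methyl member's makes a gap of -4.1 kcal/mol before the change and of -4.4 kcal/mol after, a move of 0.3 kcal/mol.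

Taking the counted pairs of the class together, 86 pairs of 41 reactions, a single barrier moves by a median of 5.6 kcal/mol, the gap of a pair by a median of 0.5 kcal/mol, signs left aside; eight of ten gaps keep within 1.2 kcal/mol; among the 29 pairs with a called gap in electronic energy the order is the same in free energy for 28, the other way round for none and too close to call for 1; the count holds this pair too.

For a further pair of this class, the estimate of the gap in free energy is the gap in electronic energy, to within 1.2 kcal/mol in eight cases of ten; a single barrier is another matter: its median move, 5.6 kcal/mol, is at least twice the gap's, 0.5 kcal/mol; these numbers leave aside how near the harmonic treatment comes to the truth.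

Here the gap moves by 0.3 kcal/mol and so lies within the 1.2 kcal/mol that eight of ten keep; and the order stands: the lower barrier is the pentafluorophenyl member's in electronic energy and in free energy.

How often such an estimate holds was counted on some computed cases of the class; for further cases it may hold less often.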